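Look at the bonds you have to make and break in `CC(C)(F)[CH:5]=[O+:6][BH3-:4]>>CC(C)(F)[CH2:5][O:6][BH2:4]`: H4-C5 forms and B4-H4 breaks. The step drawn here, read from left to right, is a hydride shift from boron to carbon in the Lewis adduct of a borane and a carbonyl compound. What are you starting from? You have one molecule, `[BH3-:4][O+:6]=[CH:5]C(C)(C)F`, with formal charges on two neighbouring atoms: plus on O6, minus on B4. B4 carries three hydrogens, H4 among them, and O6 is double-bonded to C5. What else sits at C5? It has one hydrogen and a carbon bearing a fluorine and two methyl groups. Is the hydride shift the whole change in the drawing? No: C5-O6 drops to a single bond, and both formal charges are gone. What do you end with? You get `[BH2:4][O:6][CH2:5]C(C)(C)F`, in which C5 carries two hydrogens, O6 bridges C5 and B4, and B4 holds two hydrogens and has three bonds in all.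

No structure was relaxed in a solvent model: each such model acts on the gas-phase geometries as they are; all barriers rest on electronic energies from B3LYP-D3(BJ)/def2-SVP; every barrier is taken from the reactant at its lowest located minimum. The barrier of this step is 14.4 kcal/mol in the gas phase, 17.5 kcal/mol in a conductor-like polarizable continuum model of acetonitrile: the change of medium shifts the barrier by +3.1 kcal/mol. Across the 257 steps counted in this class, this change of medium moves the barrier by +2.8 kcal/mol in the median; +2.0 kcal/mol to +3.4 kcal/mol covers eight of ten steps; this step is one of the counted; it lies within that span. Turning to a further step of this class, the barrier in the gas phase plus 2.8 kcal/mol serves as the estimate of the one in the conductor-like model of acetonitrile, plus or minus 0.8 kcal/mol, the span's greatest distance from the median; such a margin leaves the continuum model's own error aside. Worked through for this step, 14.4 kcal/mol plus 2.8 kcal/mol equals 17.2 kcal/mol, and the calculation in the conductor-like model of acetonitrile has 17.5 kcal/mol; the gap, 0.3 kcal/mol, lies inside the margin; the barrier in the gas phase, left as it is, lies 3.1 kcal/mol from the value computed in the conductor-like model of acetonitrile.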